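The propyl member: `CCC[CH2:5][OH:6].CCC[N:7]=[CH2:8]>>CCC[CH:5]=[O:6].CCC[NH:7][CH3:8]`

The 3,5-difluorophenyl member: `CCC[CH2:5][OH:6].Fc1cc(F)cc([N:7]=[CH2:8])c1>>CCC[CH:5]=[O:6].Fc1cc(F)cc([NH:7][CH3:8])c1`

As drawn, from left to right, either reaction is an uncatalysed transfer of two hydrogens from an alcohol to an imine.

The single change between the two structures is the group on N7 of the imine. The propyl member has a straight chain of three carbons there, joined through its end carbon. The 3,5-difluorophenyl member has a six-membered benzene ring there, joined through one ring carbon, with a fluorine on each of the two ring carbons that lie meta to that junction. This group stands directly on N7, an atom that takes up a new bond in the reaction.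

The alcohol in both members is a straight chain of four carbons. Its end carbon, C5, carries H5 and is bonded to O6, and O6 carries H6. The imine has a double bond between N7 and C8, a methylene end.

In both members, H5-C5 and O6-H6 break, while H5-C8 and H6-N7 form. H5 passes from carbon to carbon, and H6 passes from oxygen to nitrogen. C5-O6 rises to a double bond, and C8-N7 drops to a single bond.

One product is butanal in both members, with C5 as its aldehyde carbon. The other is a secondary amine: N7 carries the former H6, the methyl group built on C8, and the propyl chain in the propyl member or the fluorinated ring in the 3,5-difluorophenyl member.

Either member's barrier starts from the separated molecules; the numbers compared are electronic energies in the gas phase; the energies at both levels rest on the geometries optimised at B3LYP-D3(BJ)/def2-SVP; at 1.0 kcal/mol or less a gap counts as too close to call.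

At M06-2X/def2-TZVP the barrier is 29.4 kcal/mol for the propyl member and 24.8 kcal/mol for the 3,5-difluorophenyl member, a gap of 4.6 kcal/mol with the 3,5-difluorophenyl member as the lower.

The propyl member's barrier stands at 29.3 kcal/mol and the 3,5-difluorophenyl member's at 25.2 kcal/mol at ωB97M-V/def2-TZVP: the two lie 4.1 kcal/mol apart, and the 3,5-difluorophenyl member has the lower barrier.

The change from M06-2X/def2-TZVP to ωB97M-V/def2-TZVP moves the propyl member's barrier by -0.1 kcal/mol and the 3,5-difluorophenyl member's by +0.4 kcal/mol; the gap between the two, counted as the 3,5-difluorophenyl member's barrier less the propyl member's, changes from -4.6 kcal/mol to -4.1 kcal/mol, by 0.5 kcal/mol.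

Among 192 counted pairs that 189 reactions of the class form, a single barrier moves by a median of 0.3 kcal/mol, the gap of a pair by a median of 0.2 kcal/mol, signs left aside; eight of ten gaps stay within 0.4 kcal/mol; where the gap is called at M06-2X/def2-TZVP, in 100 pairs, the order holds at ωB97M-V/def2-TZVP in 92, turns in none and is too close to call in 8; this pair is among those counted.

For a further pair of this class, the gap at M06-2X/def2-TZVP carries over to ωB97M-V/def2-TZVP as it is, within 0.4 kcal/mol in eight cases of ten; a barrier by itself moves by 0.3 kcal/mol in the median, more than a gap (0.2 kcal/mol) but less than twice as far; the 0.4 kcal/mol comes from the spread of the gaps' moves and says nothing of the error of either level.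

This pair's own move of the gap, 0.5 kcal/mol, lies beyond the 0.4 kcal/mol that covers eight cases of ten; the 3,5-difluorophenyl member has the lower barrier at M06-2X/def2-TZVP and at ωB97M-V/def2-TZVP alike: the order holds.

How often such an estimate holds was counted on some computed cases of the class; for further cases it may hold less often.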